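What sits on the ring? The starting material is a cyclobutenone, `C[Si](C)(C)[C@@H:7]1[C:4](=O)[CH:5]=[C:6]1OC(F)(F)F`, with a four-membered carbon ring. C4 is the carbonyl carbon of the ketone and carries nothing on the ring beyond its oxygen. C7, one neighbour of C4, is the saturated ring atom: it bears a hydrogen and a trimethylsilyl group, and it is a stereocentre. C5, the other neighbour of C4, bears a hydrogen and is doubly bonded to C6. C6 bears the trifluoromethoxy group through its oxygen and closes the ring to C7.

Where does the step lead? The reaction as drawn is `C[Si](C)(C)[C@@H:7]1[C:4](=O)[CH:5]=[C:6]1OC(F)(F)F>>C[Si](C)(C)/[CH:7]=[C:6](\OC(F)(F)F)[CH:5]=[C:4]=O`. The product holds no ring. It is an open chain running C7, C6, C5, C4, and it ends in a ketene, with C4 doubly bonded to both its oxygen and C5.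

Which bonds have to change? The ring opens where C4-C7 breaks. C4-C5 rises to a double bond. C6-C7 rises to a double bond. C5-C6 drops to a single bond. No atom takes on a new partner in this step. The silyl group and the trifluoromethoxy group stay on C7 and C6, and in the product they stand at the two ends of one carbon-carbon double bond. C7 is a stereocentre no longer.

How high is the barrier to this ring opening?

Each number in a solvent rests on single points at the gas-phase geometries, in electronic energy at B3LYP-D3(BJ)/def2-SVP, and is set against the gas phase; the barrier is counted from the minimum at the reactant end of the path; up to 0.5 kcal/mol counts as about the same.

For this ring opening the calculation gives a barrier of 21.8 kcal/mol in the gas phase.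

The path runs from the closed ring of the cyclobutenone to the open chain with its ketene at C4.

The conductor-like model raises the barrier by 1.7 kcal/mol in acetonitrile and raises it by 0.9 kcal/mol in toluene.

SMD raises the barrier by 1.9 kcal/mol in acetonitrile and raises it by 1.3 kcal/mol in toluene.

For each solvent the two continuum models, the conductor-like one and SMD, give barriers within 0.5 kcal/mol of each other.

Charges are IAO charges.

The labelled atoms are, as drawn, the carbonyl carbon C4, its neighbours C5 and C7, and C6, which bears the trifluoromethoxy group; at them C4-C7 breaks, C4-C5 and C6-C7 each rise to a double bond, and C5-C6 drops to a single bond.

At the transition state the labelled atoms bear 0.20 e more charge, signs aside, than at the reactant end of the path.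

Of every 100 steps computed alike whose labelled atoms bear over 0.10 e more charge, signs aside, at the transition state, acetonitrile in the conductor-like model lowers the barrier in 64, leaves it about the same in 20 and raises it in 16: this step is one of the 16 with the higher barrier; in SMD acetonitrile raises this step's barrier.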